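The groups on the reacting atoms can be read off the drawing: `C[C:6](=[CH2:5])[C:2](C(=O)C(F)(F)F)=[N+:8]=[N-:1]>>C[C:6]1=[C:2](C(=O)C(F)(F)F)[N:8]=[N:1][CH2:5]1`. The step drawn here, read from left to right, is a 1,5-electrocyclisation of a vinyldiazo compound to a 3H-pyrazole.

In the reactant, C2 bears the diazo group, with N8 as its inner nitrogen and N1 as its outer one, and also a trifluoroacetyl group, whose carbonyl carbon is bonded directly to C2. The diazo group has a positive formal charge on N8 and a negative one on N1. C6 is the neighbour of C2 and bears a methyl group. Its double bond runs to C5, a methylene end with two hydrogens. The chain C5, C6, C2, N8, N1 has C5 and N1 as its two ends. The new bond C5-N1 forms between these ends. C6-C2 rises to a double bond, and C5-C6 and C2-N8 drop to single bonds. The product has a five-membered ring and carries no formal charges. In this ring, C5 is a methylene between N1 and C6, while C6 now bears its methyl group on the ring's carbon-carbon double bond and C2 its trifluoroacetyl group.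

In this class one molecule passes through the saddle point; its barriers here are measured from the reactant at its lowest located minimum, at B3LYP-D3(BJ)/def2-SVP, gas phase, on that level's own geometries and harmonic frequencies. At absolute zero the vibrations still hold energy, the zero-point energy; its change up to the saddle point corrects the electronic barrier. -1.1 kcal/mol: that is the correction of this step, whose barrier is 25.7 kcal/mol in electronic energy and 24.6 kcal/mol with zero-point energy. -1.0 kcal/mol is the median correction over 74 of the class's steps, and -1.2 kcal/mol to -0.8 kcal/mol holds four in five of them; the step told here lies inside that range. With 1.0 kcal/mol taken off, the electronic barrier met the barrier with zero-point energy within 0.2 kcal/mol in at least four of five counted steps; the same serves for a further step of the class. 25.7 kcal/mol less 1.0 kcal/mol leaves 24.7 kcal/mol; computed: 24.6 kcal/mol; the gap, 0.1 kcal/mol, lies inside the margin.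

How often such an estimate holds was counted on some computed cases of the class; for further cases it may hold less often.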